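We put the step on the board, `FC(F)(F)c1ccc([C:6]#[N+:5][N-:2][CH:3]=[CH2:4])cc1>>FC(F)(F)c1ccc([C:6]2=[N:5][N:2]=[CH:3][CH2:4]2)cc1`, and the one bond we have to make is C6-C4. Nothing in the drawing breaks. As drawn, from left to right, this step is a 1,5-electrocyclisation of an N-vinyl nitrile imine. Let us walk round the atoms. The chain runs C6, N5, N2, C3, C4, with a plus drawn on N5 and a minus on N2. As C6-C4 forms, the triple bond C6-N5 becomes a double bond, N2-C3 rises to a double bond, and C3-C4 drops to a single bond. N2-N5 is drawn single on both sides. The product carries a five-membered ring. C6 bears a benzene ring with a trifluoromethyl group at the para position, and C4 is a methylene end with two hydrogens.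

Two definitions go on the board before we ask anything further: charges are IAO charges and bond orders are Wiberg bond orders in the IAO basis, at B3LYP-D3(BJ)/def2-SVP. Now our questions. How close are C6 and C4 at the saddle point? How far has the new bond come there, and where do the bonds along the chain stand? Does charge shift on either end of the new bond on the way up?

Take the distance. The saddle point has C6-C4 at 2.40 Å at the transition state. The ring of the product has C6-C4 at 1.51 Å at the product end of the path. C6-C4 has made 28% of its change in bond order at the transition state, and the calculation shows a C6-C4 bond order of 0.33. Along the chain, the same structure has an N2-C3 bond order of 1.35, a C3-C4 bond order of 1.56 and a C6-N5 bond order of 1.98. Between the two nitrogens we find an N2-N5 bond order of 1.35.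

Now the charges on the two carbons that meet. C6 carries 0.05 e on C6 at the reactant end of the path and 0.05 e on C6 at the transition state. The methylene carbon C4 carries -0.37 e on C4 at the reactant end of the path and -0.37 e on C4 at the transition state.

Where does all this place the saddle point between reactant and product? The saddle point is early, and along the path the bonds change in one stage.

How high is the pass? We fix our convention: unless something else is named, an energy here is an electronic energy at ωB97M-V/def2-TZVP on geometries from B3LYP-D3(BJ)/def2-SVP in the gas phase, and a barrier is counted from the minimum at the reactant end of the path. The climb comes out as a barrier in electronic energy above the minimum at the reactant end of the path at ωB97M-V/def2-TZVP//B3LYP-D3(BJ)/def2-SVP in the gas phase that comes to 13.6 kcal/mol. And where does the step end? With the ring in place, the calculation arrives at a reaction energy of -50.4 kcal/mol in electronic energy between the minima at the two ends of the path at ωB97M-V/def2-TZVP//B3LYP-D3(BJ)/def2-SVP in the gas phase.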